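`[CH3:8][OH:4].C[C:1](C)=[N:2]c1cc(F)cc(F)c1`

Two methyl groups sit on C1 of the imine `C[C:1](C)=[N:2]c1cc(F)cc(F)c1`, and the same carbon carries a double bond to N2, whose other substituent is a phenyl ring with a fluorine atom at each of the two meta positions. The alcohol `[CH3:8][OH:4]` is methanol, with three hydrogens on C8 and the hydrogen H4 on O4. The reaction as drawn is `[CH3:8][OH:4].C[C:1](C)=[N:2]c1cc(F)cc(F)c1>>[CH2:8]=[O:4].C[CH:1](C)[NH:2]c1cc(F)cc(F)c1`. As drawn, from left to right, this step is an uncatalysed transfer of two hydrogens from an alcohol to an imine.

H8 is one of the three hydrogens on C8, and C8 has O4 as its only other neighbour. O4 bears C8 and H4 and nothing else. On the imine side, C1 bears no hydrogen, and its neighbours are the two methyl carbons and N2. N2 bears no hydrogen either, and its neighbours are C1 and a carbon of the fluorinated ring. The two hydrogens leave neighbouring atoms, C8 and O4, and arrive on neighbouring atoms, C1 and N2. H8 passes from carbon to carbon: H8-C8 breaks and H8-C1 forms. H4 passes from oxygen to nitrogen: O4-H4 breaks and H4-N2 forms. Two bonds form and two break in the same step. The links between the heavy atoms change as well: C8-O4 rises to a double bond and C1-N2 drops to a single bond. The six-membered ring, its two fluorine atoms and the two methyl groups stand outside the list of bonds that change. The products are formaldehyde `C=O` and the secondary amine `C[CH:1](C)[NH:2]c1cc(F)cc(F)c1`, in which C1 is the methine carbon of an isopropyl group on N2.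

Both barriers are electronic energies in the gas phase, counted from the separated molecules, on geometries from B3LYP-D3(BJ)/def2-SVP. This step's barrier reads 19.4 kcal/mol at B3LYP-D3(BJ)/def2-SVP and 26.2 kcal/mol at B3LYP-D3(BJ)/def2-TZVP, a move by +6.8 kcal/mol. In its class, 50 steps computed alike, the same change comes to +5.7 kcal/mol in the median and to between +5.0 kcal/mol and +6.8 kcal/mol in eight of ten: this step lies at the upper edge of that span. What to allow for on a next step of this class computed alike: 1.1 kcal/mol around the barrier at B3LYP-D3(BJ)/def2-SVP with the class's median added, as in eight of ten or more of these steps. For this step the sum is 25.1 kcal/mol and the barrier at B3LYP-D3(BJ)/def2-TZVP 26.2 kcal/mol: 1.1 kcal/mol apart, within the allowance; without the median added the miss is 6.8 kcal/mol; this step is itself among the 50 steps counted.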